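`C/[CH:2]=[N+:1](/C)[O-:4].C1COC([C:3]#[N:8])O1`

Five atoms make my ring: C2, N1, O4, C3 and N8. The step as drawn is `C/[CH:2]=[N+:1](/C)[O-:4].C1COC([C:3]#[N:8])O1>>C[C@H:2]1[N:1](C)[O:4][C:3](C2OCCO2)=[N:8]1`. The step drawn here, read from left to right, is a 1,3-dipolar cycloaddition of a nitrone to a nitrile.

I read the left side. C2 holds a methyl group and a hydrogen, and it is double-bonded to N1. N1 holds the second methyl group and carries the formal plus charge. O4 is bonded to N1 and carries the formal minus charge. That settles one molecule. In the other molecule, C3 and N8 are the two ends of the cyano group. C3 is bonded to a ring carbon that lies between two oxygens. That ring has five members, and it is drawn alike on both sides.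

Now the right side. N8 is bonded to C2, and O4 is bonded to C3. So two bonds form: C2-N8 and O4-C3. C2-N1 drops to a single bond. N8-C3 is drawn triple on the left and double on the right. N1 holds three single bonds there: to C2, to O4 and to its methyl group. C2 has four different neighbours: the methyl group, the hydrogen, N1 and N8. The right side carries no formal charges.

I fix my terms now: unless something else is named, an energy here is an electronic energy at B3LYP-D3(BJ)/def2-SVP in the gas phase, and a barrier is counted from the complex of the two partners. Likewise, the bond orders are of Wiberg's kind, in the IAO basis.

I walk the path from the reactant end. The path runs in one stage. The atoms to watch are C2 and N8 in one pair, O4 and C3 in the other. 1% into the stretch of the path in which the bonds change, the electronic energy at B3LYP-D3(BJ)/def2-SVP in the gas phase stands at 6.2 kcal/mol above the complex of the two partners; C2-N8 is 2.72 Å long (bond order 0.03), O4-C3 is 2.40 Å long (0.08).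

Where does the transition state lie? The transition state comes at 55% of the stretch of the path in which the bonds change.

How high is the barrier? The calculation finds a barrier in electronic energy above the complex of the two partners at B3LYP-D3(BJ)/def2-SVP in the gas phase that comes to 17.9 kcal/mol. Beside it stands a barrier in electronic energy above the complex of the two partners at ωB97M-V/def2-TZVP//B3LYP-D3(BJ)/def2-SVP in the gas phase that comes to 18.4 kcal/mol.

At that saddle point I look again at C2 with N8, and at O4 with C3. 55% into the stretch of the path in which the bonds change, the electronic energy at B3LYP-D3(BJ)/def2-SVP in the gas phase stands at 17.9 kcal/mol above the complex of the two partners; C2-N8 is 2.12 Å long (bond order 0.35), O4-C3 is 1.83 Å long (0.46). At 55% of that stretch the path is not yet at its end: the energy there lies 35.5 kcal/mol above the minimum at the product end of the path. The computed path has a reaction energy of -17.6 kcal/mol in electronic energy between the minima at the two ends of the path at B3LYP-D3(BJ)/def2-SVP in the gas phase.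

How far have the bond changes come at the transition state? Judged by how far the bond changes have come at the transition state, 39% on average (under 40% early, over 60% late), the transition state is early; the per cent of the stretch says where it lies on the way, which is another measure.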